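The ring of atoms in which the bonds change is where to look, and the step as drawn contains it: `C/[C:1](C(=O)C(F)(F)F)=[S+:8]\[O-:9].FC(F)(F)C[C:7]#[CH:2]>>C[C@:1]1(C(=O)C(F)(F)F)[S:8][O:9][C:7](CC(F)(F)F)=[CH:2]1`. At the transition state five atoms stand in that ring: C1, S8, O9, C7 and C2.

The step drawn here, read from left to right, is a 1,3-dipolar cycloaddition of a sulfine (a thiocarbonyl oxide) to an alkyne. This sulfine has two forms, and this step starts from the one with the larger group on carbon across from the oxygen; its barrier and reaction energy count from that form alone.

Read the sulfine along its chain. C1 carries a methyl group and a trifluoroacetyl group and is double-bonded to S8, which bears a formal positive charge. S8 in turn holds O9, which bears a formal negative charge. In the alkyne, C2 carries the hydrogen and C7 the trifluoroethyl group. Two bonds form, C1-C2 and O9-C7, and they close a ring of sulfur, oxygen and three carbons. C1-S8 drops to a single bond, and in the drawn product C2 and C7 are joined by a double bond.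

A sceptic stops here. How high does the saddle point of this step stand? And is "the barrier" one number at all, or does it depend on what is counted and by which method? Each of these has to be pinned down before a figure means anything.

The level is ωB97M-V/def2-TZVP//B3LYP-D3(BJ)/def2-SVP in the gas phase, the energies are given in electronic energy and a barrier is counted from the separated molecules, unless something else is named. On those terms the calculation gives a barrier of 23.5 kcal/mol above the separated molecules, in electronic energy at ωB97M-V/def2-TZVP//B3LYP-D3(BJ)/def2-SVP in the gas phase.

What happens once the vibrations enter? With their zero-point motion, the saddle point stands at a barrier of 24.2 kcal/mol above the separated molecules, in electronic energy with zero-point energy at ωB97M-V/def2-TZVP//B3LYP-D3(BJ)/def2-SVP in the gas phase. The next kind of energy brings a barrier of 23.8 kcal/mol above the separated molecules, in enthalpy at ωB97M-V/def2-TZVP//B3LYP-D3(BJ)/def2-SVP in the gas phase. What does free energy make of the climb? Here the computed value is a barrier of 37.7 kcal/mol above the separated molecules, in free energy (harmonic, 1 atm) at ωB97M-V/def2-TZVP//B3LYP-D3(BJ)/def2-SVP in the gas phase.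

The soft vibrations need a closer look. The treatment of low modes after Grimme places the entropy of each vibration between that of a harmonic oscillator and that of a free rotor, nearer the rotor the softer the vibration, while zero-point energy and enthalpy stay harmonic. With that treatment the step shows a barrier of 38.6 kcal/mol above the separated molecules, in free energy (low modes after Grimme, 1 atm) at ωB97M-V/def2-TZVP//B3LYP-D3(BJ)/def2-SVP in the gas phase.

The standard state remains to be asked about. The harmonic treatment then comes to a barrier of 35.8 kcal/mol above the separated molecules, in free energy (harmonic, 1 M) at ωB97M-V/def2-TZVP//B3LYP-D3(BJ)/def2-SVP in the gas phase. With the low modes treated after Grimme, the same standard state brings a barrier of 36.7 kcal/mol above the separated molecules, in free energy (low modes after Grimme, 1 M) at ωB97M-V/def2-TZVP//B3LYP-D3(BJ)/def2-SVP in the gas phase.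

What of the method itself, with the geometries left alone? Keeping the structures of the saddle point and of the minima on both sides as B3LYP-D3(BJ)/def2-SVP gave them, the barrier in electronic energy above the separated molecules in the gas phase is 13.3 kcal/mol at B3LYP-D3(BJ)/def2-SVP, 18.1 kcal/mol at M06-2X/6-311+G(d,p), 24.2 kcal/mol at M06-2X/def2-TZVP and 23.5 kcal/mol at ωB97M-V/def2-TZVP. The gaps to the geometry's own level can also be stated directly. For the smaller basis, with B3LYP-D3(BJ)/def2-SVP as the reference, M06-2X/6-311+G(d,p)//B3LYP-D3(BJ)/def2-SVP gives a barrier, counted from the separated molecules, that is 4.8 kcal/mol higher, in electronic energy in the gas phase. For the triple-zeta basis, with B3LYP-D3(BJ)/def2-SVP as the reference, M06-2X/def2-TZVP//B3LYP-D3(BJ)/def2-SVP gives a barrier, counted from the separated molecules, that is 10.9 kcal/mol higher, in electronic energy in the gas phase.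

Where does the step lead? The step shows a reaction energy that comes to -49.4 kcal/mol between the minima at the two ends of the path, in electronic energy at B3LYP-D3(BJ)/def2-SVP in the gas phase. The same step shows a reaction energy that comes to -43.2 kcal/mol between the minima at the two ends of the path, in electronic energy at ωB97M-V/def2-TZVP//B3LYP-D3(BJ)/def2-SVP in the gas phase.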